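At the reactant end of the path there are two separate molecules. One is `Cl[C:2]#[N+:6][O-:4]`: a chlorine on C2, C2 triply bonded to N6, and N6 carrying O4, with a formal positive charge on nitrogen and a formal negative charge on oxygen. The other is `C[C:9](C)=[CH:3]C=O`: C9 bears two methyl groups and is doubly bonded to C3, and C3 bears a hydrogen and the aldehyde group.

What has to happen to reach `C[C:9]1(C)[C:2](Cl)=[N:6][O:4][C@H:3]1C=O`? C2-C9 forms and O4-C3 forms. These two new bonds close a ring of five atoms: C9, C2, N6, O4 and C3. In the drawn structures C2-N6 drops to a double bond and C9-C3 drops to a single bond. At the transition state the reacting atoms form a ring of five atoms, and the aldehyde's carbonyl group is s-cis to the reacting C9-C3 double bond.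

Three questions are open. Where on the path does the transition state lie? How high is it? Do the two new bonds change in one motion, or one after the other?

Two conventions are needed to follow the path. For energies, unless something else is named, an energy here is an electronic energy at B3LYP-D3(BJ)/def2-SVP in the gas phase, and a barrier is counted from the complex of the two partners. For the bonds, by bond order is meant the Wiberg bond order in the IAO basis.

The place to look at the start of the stretch is the pair of gaps between the partners, carbon to carbon and oxygen to carbon. The calculation finds that at 2% of the stretch of the path in which the bonds change the electronic energy at B3LYP-D3(BJ)/def2-SVP in the gas phase is 6.4 kcal/mol above the complex of the two partners, with C2-C9 at 2.56 Å (bond order 0.07), O4-C3 at 2.65 Å (0.04).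

Where does the top of the path come? In the computed profile the transition state comes at 27% of the stretch of the path in which the bonds change. By the criterion of bond change, judged by how far the bond changes have come, the transition state is early.

How high is that top? The path's own energy scale puts there a barrier of 10.4 kcal/mol in electronic energy above the complex of the two partners at B3LYP-D3(BJ)/def2-SVP in the gas phase. A single-point energy on the same geometries yields a barrier of 14.0 kcal/mol in electronic energy above the complex of the two partners at ωB97M-V/def2-TZVP//B3LYP-D3(BJ)/def2-SVP in the gas phase.

Beyond the top, the thing to watch is again the two closing contacts, now near the middle of the stretch. There, at 49% of the stretch of the path in which the bonds change the electronic energy at B3LYP-D3(BJ)/def2-SVP in the gas phase is 4.7 kcal/mol above the complex of the two partners, with C2-C9 at 1.92 Å (bond order 0.60), O4-C3 at 2.23 Å (0.38).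

Does the path pause anywhere between the partners and the ring? As computed, the path runs in one stage.

That leaves the sequence of the two new bonds, which can be read from the place where each reaches its midpoint. For the carbon-carbon contact, C2-C9 is half changed at 41% of the stretch of the path in which the bonds change. For the oxygen-carbon contact, O4-C3 is half changed at 58% of that stretch. As for the sequence, along the path O4-C3 lags behind C2-C9.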